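Which groups sit on or next to the reacting atoms of `CC(C)(C)OC(=O)[C:1](/[CH:7]=[CH:4]\[CH:2]=[CH2:6])=[O:3]>>CC(C)(C)OC(=O)[C:1]1=[CH:7][CH:4]=[CH:2][CH2:6][O:3]1`? Start at C1: it bears the tert-butyl ester group, joined through the ester's own carbonyl carbon, and that group is the one substituent on the chain of reacting atoms. As drawn, from left to right, this step is a 6 pi electrocyclic ring closure.

What is the reactant, then? It is an open chain of six atoms, O3, C1, C7, C4, C2 and C6, with three double bonds in a row: O3 to C1, C7 to C4, and C2 to C6. O3 is a ketone oxygen. C7, C4 and C2 each carry one hydrogen, and C6 is a methylene end with two. The double bond C4-C7 is drawn cis, with C1 and C2 on the same side of it.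

Which bond has to form? One: C6-O3 is the new bond, and it joins the two ends of the chain. No bond breaks as drawn. The other five bonds on the chain change their order. C1-O3 drops to a single bond, C4-C7 drops to a single bond, and C6-C2 drops to a single bond. C7-C1 rises to a double bond, and C2-C4 rises to a double bond. Does any hydrogen move? No: each carbon of the chain keeps the hydrogens it had. The tert-butyl group and the ester's carbonyl take no part in any bond change as drawn.

What is new in the product, `CC(C)(C)OC(=O)[C:1]1=[CH:7][CH:4]=[CH:2][CH2:6][O:3]1`? It has a six-membered ring of five carbons and one oxygen. O3 is now a ring oxygen between C1 and C6, C6 is a ring methylene, and C1 bears the ester group on the ring.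

Counted from the reactant at its lowest located minimum: electronic energies, gas phase, geometries from B3LYP-D3(BJ)/def2-SVP throughout. The barrier of this step: 21.8 kcal/mol at M06-2X/def2-TZVP; 20.8 kcal/mol at ωB97M-V/def2-TZVP; the move, -1.0 kcal/mol. That move has a median of -0.4 kcal/mol in its class (171 steps computed alike) and runs from -1.0 kcal/mol to +0.2 kcal/mol in eight of ten: this step lies at the lower edge of that span. A small median move, -0.4 kcal/mol: on a next step of this class computed alike allow for 0.6 kcal/mol around the barrier at M06-2X/def2-TZVP with the median added: so near the sum came to the barrier at ωB97M-V/def2-TZVP in eight of ten or more of these steps. For this step the sum is 21.4 kcal/mol and the barrier at ωB97M-V/def2-TZVP 20.8 kcal/mol: 0.6 kcal/mol apart, within the allowance.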